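`C[C:9]#[CH:7].c1cc([S:5][OH:8])ccn1`

The two reactions differ in one group: the substituent on S5 is a 4-pyridyl ring in one member and a cyclopropyl ring in the other. Drawn with labels, the 4-pyridyl member is `C[C:9]#[CH:7].c1cc([S:5][OH:8])ccn1>>C/[CH:9]=[CH:7]/[S@:5](c1ccncc1)=[O:8]`, and the cyclopropyl member is `C[C:9]#[CH:7].C1CC1[S:5][OH:8]>>C/[CH:9]=[CH:7]/[S@:5](C1CC1)=[O:8]`. In each, the terminal alkyne carbon C7 bonds to S5, the internal alkyne carbon C9 takes up H8, and O8 gives H8 away: C7-S5 forms, C9-H8 forms and O8-H8 breaks, all in the same step. The varied group stands directly on S5, an atom that gains a bond in this step, and O8 is bonded to that same sulfur. What does swapping the group do to the barrier? How far has the bond at S5 come at each transition state? Where does H8 stand between O8 and C9, and where does each step end?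

For the energies below, unless the sentence names something else, read every energy as electronic energy at ωB97M-V/def2-TZVP on geometries from B3LYP-D3(BJ)/def2-SVP in the gas phase and every barrier as measured from the separated molecules. The calculation finds that from the cyclopropyl member to the 4-pyridyl member the barrier in electronic energy above the separated molecules at ωB97M-V/def2-TZVP//B3LYP-D3(BJ)/def2-SVP in the gas phase goes down by 1.2 kcal/mol, from 19.0 kcal/mol to 17.8 kcal/mol.

The bonds at each transition state can now be taken one at a time. The bond at the varied atom comes up for inspection: C7-S5, the new link from the alkyne to S5. Here, by bond order is meant the Wiberg bond order in the IAO basis, at B3LYP-D3(BJ)/def2-SVP. With that measure in hand, the two members are about the same in the C7-S5 distance and the share of its change in bond order that C7-S5 has made, all at the transition state.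

Attention turns to O8, the neighbour of S5, whose bond to H8 breaks in this step. At the saddle point, O8-H8 at the transition state of the 4-pyridyl member, 1.21 Å, is longer than that bond at the transition state of the cyclopropyl member, 1.16 Å. The hydrogen is headed for C9, where the new bond to H8 forms. C9-H8 at the transition state of the 4-pyridyl member, 1.40 Å, is shorter than that bond at the transition state of the cyclopropyl member, 1.46 Å.

How far has each of these two bonds come, as a share of its change in bond order? O8-H8 has covered 42% of the way to its product bond order at the transition state of the 4-pyridyl member, and C9-H8 has covered 41% of the way to its product bond order. O8-H8 and C9-H8 are about equally far along at the transition state of the 4-pyridyl member. Turning to the cyclopropyl member, O8-H8 has covered 37% of the way to its product bond order at the transition state of the cyclopropyl member, and C9-H8 has covered 36% of the way to its product bond order. O8-H8 and C9-H8 are about equally far along at the transition state of the cyclopropyl member.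

Where does each step end? Both give a product in which C7 carries S5 and C9 carries the former H8: `C/C=C/[S@@](=O)c1ccncc1` and `C/C=C/[S@@](=O)C1CC1`. In the calculation, the reaction energy in electronic energy between the separate, relaxed molecules of the two sides at ωB97M-V/def2-TZVP//B3LYP-D3(BJ)/def2-SVP in the gas phase for the cyclopropyl member, -29.3 kcal/mol, is lower than that for the 4-pyridyl member, -26.3 kcal/mol. Read beside the barriers given earlier, the barrier in electronic energy above the separated molecules at B3LYP-D3(BJ)/def2-SVP in the gas phase for the cyclopropyl member, 11.8 kcal/mol, and that for the 4-pyridyl member, 12.4 kcal/mol, are about the same.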